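In the step `CC(=O)c1ccc([S@@:8](=O)[O:3][CH2:6][C:4]#[CH:9])cc1>>CC(=O)c1ccc([S@:8](=O)([CH:9]=[C:4]=[CH2:6])=[O:3])cc1`, which bonds change between the labelled atoms, and how large is the correction on its barrier?

S8 is the sulfur of a sulfinate: it bears a benzene ring, an unlabelled oxygen held by a double bond, and O3 held by a single bond. The ring carries an acetyl group para to sulfur. O3 links S8 to C6, a methylene carbon with two hydrogens. C6 is bonded to C4, and C4 is joined by a triple bond to C9, the terminal alkyne carbon, which bears one hydrogen. The reactant is therefore an ester of a sulfinic acid with propargyl alcohol, and the reacting atoms make up an open chain with S8 at one end and C9 at the other. The step drawn here, read from left to right, is a [2,3] rearrangement of a propargyl sulfinate to an allenyl sulfone.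

The new bond C9-S8 forms, joining the alkyne end directly to sulfur. In the same step C6-O3 breaks, which parts the methylene carbon from oxygen. O3-S8 rises to a double bond, and C4-C6 rises to a double bond. C9-C4 is drawn as a triple bond in the reactant and as a double bond in the product. At the saddle point the reacting atoms S8, O3, C6, C4 and C9 form a ring of five atoms. New in the product is a sulfone sulfur with two doubly bound oxygens, and C9 now bears that sulfur. C4 stands between two double bonds, and C6 is a terminal methylene of the allene.

Measured from the reactant at its lowest located minimum, the two barriers share one level, B3LYP-D3(BJ)/def2-SVP, which also gave geometries and harmonic frequencies; the gas counts as ideal, 1 atm, 298.15 K; in this class one molecule passes through the saddle point. The Gibbs free energy of activation is the electronic barrier plus the changes in zero-point energy and thermal enthalpy, plus the entropy term, which is minus the temperature times the change in entropy. A correction of +1.9 kcal/mol leads from this step's barrier of 32.5 kcal/mol in electronic energy to 34.4 kcal/mol in free energy. 30 of this class's steps give a median correction of +1.6 kcal/mol; their middle four fifths span 0.0 kcal/mol to +2.3 kcal/mol; the step told here lies inside that range. The rule to carry over: electronic barrier plus 1.6 kcal/mol gives the barrier in free energy, within 1.6 kcal/mol for at least four in five counted steps. Checked on this step itself: 34.1 kcal/mol from the rule, 34.4 kcal/mol from the calculation, a distance of 0.3 kcal/mol, inside the margin.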